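`O=[N+]([O-])c1c[c:8]2c(cc1F)[c:1]([C:9](=[O:4])[O-:2])[n:6][o:3]2`

C9-C1 and N6-O3 have to break: `O=[N+]([O-])c1c[c:8]2c(cc1F)[c:1]([C:9](=[O:4])[O-:2])[n:6][o:3]2>>[O:4]=[C:9]=[O:2].O=[N+]([O-])c1c[c:8]([O-:3])c([C:1]#[N:6])cc1F`. I read the product side now. C9 leaves with O2 and O4 as carbon dioxide. O3 stays on C8 and carries the negative charge. C1 keeps N6, and as drawn the two are joined by a triple bond in the cyano group. The nitro group and the fluorine stay where they are. The five-membered ring of the reactant opens. The step drawn here, read from left to right, is a Kemp decarboxylation, in which a 1,2-benzisoxazole-3-carboxylate loses carbon dioxide as the N-O bond breaks, drawn as one step.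

I have one saddle point, so I ask two things. How high is it? And which number do I call the barrier, given several kinds of energy, several levels and several media? I fix my ground before I touch an energy: what follows is electronic energy at ωB97M-V/def2-TZVP on geometries from B3LYP-D3(BJ)/ma-def2-SVP (with p functions on hydrogen) in a conductor-like polarizable continuum model of acetonitrile, with each barrier counted from the reactant at its lowest located minimum, wherever nothing else is named; the geometries were optimised in that medium too. My starting number is a 27.5 kcal/mol barrier at ωB97M-V/def2-TZVP//B3LYP-D3(BJ)/ma-def2-SVP (with p functions on hydrogen) in a conductor-like polarizable continuum model of acetonitrile, in electronic energy, above the reactant at its lowest located minimum.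

Now I walk through the kinds of energy, one at a time. Zero-point energy comes in, and I note a 24.7 kcal/mol barrier at ωB97M-V/def2-TZVP//B3LYP-D3(BJ)/ma-def2-SVP (with p functions on hydrogen) in a conductor-like polarizable continuum model of acetonitrile, in electronic energy with zero-point energy, above the reactant at its lowest located minimum. Enthalpy is next, and I write down a 25.3 kcal/mol barrier at ωB97M-V/def2-TZVP//B3LYP-D3(BJ)/ma-def2-SVP (with p functions on hydrogen) in a conductor-like polarizable continuum model of acetonitrile, in enthalpy, above the reactant at its lowest located minimum. The free energy of activation is the free energy of the saddle point minus the free energy of the reactant, the quantity that goes into a rate constant. With that settled, I take a 24.1 kcal/mol barrier at ωB97M-V/def2-TZVP//B3LYP-D3(BJ)/ma-def2-SVP (with p functions on hydrogen) in a conductor-like polarizable continuum model of acetonitrile, in free energy (harmonic, 1 atm), above the reactant at its lowest located minimum. Treating the low modes gives me a 24.3 kcal/mol barrier at ωB97M-V/def2-TZVP//B3LYP-D3(BJ)/ma-def2-SVP (with p functions on hydrogen) in a conductor-like polarizable continuum model of acetonitrile, in free energy (low modes after Grimme, 1 atm), above the reactant at its lowest located minimum. The standard state is the last switch on this road. For the harmonic treatment I note a 24.1 kcal/mol barrier at ωB97M-V/def2-TZVP//B3LYP-D3(BJ)/ma-def2-SVP (with p functions on hydrogen) in a conductor-like polarizable continuum model of acetonitrile, in free energy (harmonic, 1 M), above the reactant at its lowest located minimum. For the low modes I note a 24.3 kcal/mol barrier at ωB97M-V/def2-TZVP//B3LYP-D3(BJ)/ma-def2-SVP (with p functions on hydrogen) in a conductor-like polarizable continuum model of acetonitrile, in free energy (low modes after Grimme, 1 M), above the reactant at its lowest located minimum.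

I go back to electronic energy, keep the geometries and switch the functional. One set of structures, the saddle point and the minima on both sides as optimised at B3LYP-D3(BJ)/ma-def2-SVP (with p functions on hydrogen), gives a barrier in electronic energy above the reactant at its lowest located minimum in a conductor-like polarizable continuum model of acetonitrile of 19.6 kcal/mol at B3LYP-D3(BJ)/ma-def2-SVP (with p functions on hydrogen), 28.6 kcal/mol at M06-2X/def2-TZVP, 24.0 kcal/mol at PBE0-D3(BJ)/def2-TZVP, 26.2 kcal/mol at ωB97X-D/def2-TZVP and 27.5 kcal/mol at ωB97M-V/def2-TZVP.

The medium is my last question. I step through three of them. The barrier, counted from the reactant at its lowest located minimum, rises by 10.6 kcal/mol on the way from the gas phase into a conductor-like polarizable continuum model of dichloromethane, at B3LYP-D3(BJ)/ma-def2-SVP (with p functions on hydrogen), both on the geometries optimised in a conductor-like polarizable continuum model of acetonitrile, in electronic energy. The barrier, counted from the reactant at its lowest located minimum, rises by 11.9 kcal/mol on the way from the gas phase into a conductor-like polarizable continuum model of acetonitrile, at B3LYP-D3(BJ)/ma-def2-SVP (with p functions on hydrogen), both on the geometries optimised in a conductor-like polarizable continuum model of acetonitrile, in electronic energy. The barrier, counted from the reactant at its lowest located minimum, rises by 12.1 kcal/mol on the way from the gas phase into a conductor-like polarizable continuum model of water, at B3LYP-D3(BJ)/ma-def2-SVP (with p functions on hydrogen), both on the geometries optimised in a conductor-like polarizable continuum model of acetonitrile, in electronic energy.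

Now I go to where the step leads. The geometry's own level gives a -26.1 kcal/mol reaction energy at B3LYP-D3(BJ)/ma-def2-SVP (with p functions on hydrogen) in a conductor-like polarizable continuum model of acetonitrile, in electronic energy, between the minima at the two ends of the path. My home level gives a -26.5 kcal/mol reaction energy at ωB97M-V/def2-TZVP//B3LYP-D3(BJ)/ma-def2-SVP (with p functions on hydrogen) in a conductor-like polarizable continuum model of acetonitrile, in electronic energy, between the minima at the two ends of the path.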